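The bonds to be made and broken stand in the reaction as drawn, `C[C:4](=[O:8])[N:6](C)[SiH2:2]c1cccc(Cl)c1>>C/[C:4]([O:8][SiH2:2]c1cccc(Cl)c1)=[N:6]\C`: Si2-O8 forms and Si2-N6 breaks. Silicon starts on the amide nitrogen N6 and ends on the oxygen O8, and both of these atoms are bound to C4. The two hydrogens on silicon stay where they are, and so does its chlorophenyl ring, with the chlorine meta to silicon. N6 and C4 each keep their methyl group. Within the chain of three atoms, N6-C4 rises to a double bond and C4-O8 drops to a single bond. As drawn, from left to right, this step is a 1,3-shift of a silyl group from nitrogen to oxygen.

At which level was the path located? The saddle point and the minima on both sides were optimised at B3LYP-D3(BJ)/def2-SVP in the gas phase, and every other level named below is a single point on those geometries. How high is the barrier at each level? How far does each number stand from the one at the geometry's own level? Unless the sentence names something else, read every energy as electronic energy at B3LYP-D3(BJ)/def2-SVP in the gas phase and every barrier as measured from the reactant at its lowest located minimum.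

What does the geometry's own level give? The silyl shift carries a 14.0 kcal/mol barrier in electronic energy above the reactant at its lowest located minimum at B3LYP-D3(BJ)/def2-SVP in the gas phase. What do the single points give for this saddle point? One of them yields a 12.6 kcal/mol barrier in electronic energy above the reactant at its lowest located minimum at B3LYP/6-31G(d)//B3LYP-D3(BJ)/def2-SVP in the gas phase. The next, on the same basis set, yields a 13.0 kcal/mol barrier in electronic energy above the reactant at its lowest located minimum at B3LYP-D3(BJ)/6-31G(d)//B3LYP-D3(BJ)/def2-SVP in the gas phase. Another functional on another basis set brings a 15.3 kcal/mol barrier in electronic energy above the reactant at its lowest located minimum at M06-2X/6-311+G(d,p)//B3LYP-D3(BJ)/def2-SVP in the gas phase. The last of the series brings an 11.3 kcal/mol barrier in electronic energy above the reactant at its lowest located minimum at PBE0-D3(BJ)/def2-TZVP//B3LYP-D3(BJ)/def2-SVP in the gas phase.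

What separates the two ends of the step, the nitrogen-bound silane and its oxygen-bound isomer? The geometry's own level gives a 5.7 kcal/mol reaction energy in electronic energy between the reactant and the product, each at its lowest located minimum at B3LYP-D3(BJ)/def2-SVP in the gas phase. The single points, in the same order, start with a 3.5 kcal/mol reaction energy in electronic energy between the reactant and the product, each at its lowest located minimum at B3LYP/6-31G(d)//B3LYP-D3(BJ)/def2-SVP in the gas phase. Then comes a 4.5 kcal/mol reaction energy in electronic energy between the reactant and the product, each at its lowest located minimum at B3LYP-D3(BJ)/6-31G(d)//B3LYP-D3(BJ)/def2-SVP in the gas phase. After that stands a 5.4 kcal/mol reaction energy in electronic energy between the reactant and the product, each at its lowest located minimum at M06-2X/6-311+G(d,p)//B3LYP-D3(BJ)/def2-SVP in the gas phase. The series closes with a 4.8 kcal/mol reaction energy in electronic energy between the reactant and the product, each at its lowest located minimum at PBE0-D3(BJ)/def2-TZVP//B3LYP-D3(BJ)/def2-SVP in the gas phase.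

Now the barrier once again, this time as a shift from the geometry's own level. Taking the levels in the same order, in electronic energy in the gas phase, the change from B3LYP-D3(BJ)/def2-SVP to B3LYP/6-31G(d)//B3LYP-D3(BJ)/def2-SVP lowers the barrier, counted from the reactant at its lowest located minimum, by 1.4 kcal/mol. Then, in electronic energy in the gas phase, the change from B3LYP-D3(BJ)/def2-SVP to M06-2X/6-311+G(d,p)//B3LYP-D3(BJ)/def2-SVP raises the barrier, counted from the reactant at its lowest located minimum, by 1.3 kcal/mol. For the last level of the series, in electronic energy in the gas phase, the change from B3LYP-D3(BJ)/def2-SVP to PBE0-D3(BJ)/def2-TZVP//B3LYP-D3(BJ)/def2-SVP lowers the barrier, counted from the reactant at its lowest located minimum, by 2.7 kcal/mol.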